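Notes to self on this ring, as drawn: `Clc1ccc([C:2]2=[CH:6][C@@H:1]([B:3]3OCCO3)[CH:4]=[CH:8]2)cc1>>Clc1ccc([C:2]2=[CH:8][C@H:4]([B:3]3OCCO3)[CH:1]=[CH:6]2)cc1`. C1 is the saturated ring carbon. It carries one hydrogen and B3, whose two oxygens are tied together by a two-carbon bridge. C4 and C6 are the ring neighbours of C1. C4 is double-bonded to C8, and C6 is double-bonded to C2. C2 carries the para-chlorophenyl group, and C8 and C2 are joined by a single bond. Reading across to the right-hand side, B3-C4 forms and B3-C1 breaks. C1-C6 rises to a double bond, C8-C2 rises to a double bond, C4-C8 drops to a single bond and C2-C6 drops to a single bond.

The step drawn here, read from left to right, is a [1,5]-sigmatropic shift of a boryl group around a cyclopentadiene ring. The two sides of this step are mirror images of one molecule, which a drawing without stereo marks does not show: the step is degenerate.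

The forecaster reasoned that the two sides were the same kind of molecule, so the transition state should sit midway. The forecaster pictured boron bridging C1 and C4, bonded partly to both. It reasoned that the loss of one bond and the gain of the other would be two sides of one smooth event. The two bonds were expected to change together, in a single stage through one transition state. The forecaster argued that the oxygens would weaken the ability of boron to bridge and push the barrier up, but it also judged that the ring framework would keep the shift facile.

Now the path. The atoms to watch are B3, C4 and C1. Energies are given in electronic energy at B3LYP-D3(BJ)/def2-SVP in the gas phase and a barrier is counted from the minimum at the reactant end of the path, unless something else is named. By bond order is meant the Wiberg bond order in the IAO basis, by charge the IAO charge.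

Starting with B3 between C4 and C1, the point at 1% of the stretch of the path in which the bonds change has an electronic energy at B3LYP-D3(BJ)/def2-SVP in the gas phase of 2.1 kcal/mol above the minimum at the reactant end of the path, with 2.28 Å for B3-C4 (bond order 0.10), 1.59 Å for B3-C1 (0.86). Next stop, still B3 with C4 and C1: the point at 51% of that stretch has an energy of 13.4 kcal/mol, with 1.76 Å for B3-C4 (bond order 0.52), 1.78 Å for B3-C1 (0.50).

Where does the transition state lie? 51% of the stretch of the path in which the bonds change lies before the transition state. The blind forecast that the transition state would be central holds: the two forming and breaking bonds have made 51% of their change in bond order at the transition state, on average: by that measure (under 40% early, over 60% late) it is central; where it lies on the way, in per cent of the stretch, is another measure.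

Now each of the two bonds on its own: B3-C4 is half changed at 48% of the stretch of the path in which the bonds change, and B3-C1 is half changed at 52% of that stretch. On the sequence of those two, the blind forecast that the two bonds would change together along the path is left without a verdict here. The forecast that the path would run in one stage holds: the path runs in one stage.

How high is the climb? The calculation gives a barrier of 13.4 kcal/mol at ωB97M-V/def2-TZVP//B3LYP-D3(BJ)/def2-SVP in the gas phase, in electronic energy, above the minimum at the reactant end of the path. Beside it stands a barrier of 13.4 kcal/mol at B3LYP-D3(BJ)/def2-SVP in the gas phase, in electronic energy, above the minimum at the reactant end of the path. The blind forecast of 16.0 kcal/mol for the barrier in electronic energy above the minimum at the reactant end of the path at B3LYP-D3(BJ)/def2-SVP in the gas phase lies 2.6 kcal/mol over the calculated value.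

The path goes on beyond the point at 51% of the stretch of the path in which the bonds change: the energy there is still 13.5 kcal/mol above the minimum at the product end of the path. Last comes a reaction energy of -0.1 kcal/mol at B3LYP-D3(BJ)/def2-SVP in the gas phase, in electronic energy, between the minima at the two ends of the path.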